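`C[N-:5][N+:3]#[C:6]c1ccc(F)cc1.C=[C:9]=[CH2:8]`

A methyl group sits on N5 of `C[N-:5][N+:3]#[C:6]c1ccc(F)cc1`, and a para-fluorophenyl group sits on C6, at the other end of the chain of three atoms N5, N3 and C6. N5 bears a formal negative charge and N3 a formal positive charge, and N3 is joined to C6 by a triple bond. The partner is allene, `C=[C:9]=[CH2:8]`, which carries only hydrogen: C8 is a methylene end, and C9 is the central carbon, doubly bonded both to C8 and to another methylene end. The step as drawn is `C[N-:5][N+:3]#[C:6]c1ccc(F)cc1.C=[C:9]=[CH2:8]>>C=[C:9]1[N:5](C)[N:3]=[C:6](c2ccc(F)cc2)[CH2:8]1`. The step drawn here, read from left to right, is a 1,3-dipolar cycloaddition of a nitrile imine to an alkene. Two bonds form: C6-C8 links the carbon bearing the aryl group to the methylene end of allene, and N5-C9 links the methylated nitrogen to the central carbon. C8-C9 drops to a single bond. C6-N3, a triple bond in the reactant, is a double bond in the product, `C=[C:9]1[N:5](C)[N:3]=[C:6](c2ccc(F)cc2)[CH2:8]1`, which carries no formal charges. This product is a five-membered ring of N5, N3, C6, C8 and C9, in which C8 is a ring methylene and C9 bears an exocyclic methylene. As its zero a barrier has the separated molecules; nothing was optimised in a solvent model: the gas-phase geometries are kept, and the energy in such a model is computed on them as they are; the level is B3LYP-D3(BJ)/def2-SVP throughout, and the kind of energy is electronic. For this step a barrier of 4.6 kcal/mol in the gas phase stands beside one of 5.9 kcal/mol in a conductor-like polarizable continuum model of acetonitrile: the change of medium shifts the barrier by +1.3 kcal/mol. Among the steps counted for the class, 217 in all, the shift of the barrier has +2.2 kcal/mol as its median and +1.4 kcal/mol to +3.0 kcal/mol as the span of eight in ten; this step belongs to those counted and lies below that span. Turning to a further step of this class, add 2.2 kcal/mol to the value in the gas phase, and the result estimates that step's barrier in the conductor-like model of acetonitrile, plus or minus 0.8 kcal/mol (so far does the span reach from its median); the margin is on the shift alone, not on how true the continuum model is. With this step's own numbers the rule reads 4.6 kcal/mol plus 2.2 kcal/mol, or 6.8 kcal/mol; in the conductor-like model of acetonitrile the calculation finds 5.9 kcal/mol; the gap, 0.9 kcal/mol, lies outside the margin; without the 2.2 kcal/mol of the rule the gap is 1.3 kcal/mol.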